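How far does one group on an alkyne reach into the transition state of an addition to that alkyne? The methoxy member runs as `CO[C:2]#[CH:4].C[S:5][OH:7]>>CO/[CH:2]=[CH:4]/[S@:5](C)=[O:7]`, and the trifluoromethyl member as `FC(F)(F)[C:2]#[CH:4].C[S:5][OH:7]>>C[S@@:5](/[CH:4]=[CH:2]/C(F)(F)F)=[O:7]`. Both start from the same partner, `C[S:5][OH:7]`, and differ only in the alkyne: `[CH:4]#[C:2]OC` in the one, `[CH:4]#[C:2]C(F)(F)F` in the other. Read off the drawing, C2-H7 forms, C4-S5 forms and O7-H7 breaks. Each carbon of the triple bond receives one new partner, H7 at C2 and S5 at the terminal carbon C4, while O7 stays attached to S5 throughout. The varied group sits directly on C2, an atom that takes a new bond, and next to C4, the other reacting carbon. How high is the barrier for each group? Does the bond at C2 respond, or the bond at C4, or the breaking bond? Where does charge sit on the two alkyne carbons, and does the energy of the whole step move with the group?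

Barriers come first. Barriers are counted from the separated molecules; unless something else is named they are given in electronic energy, in the gas phase, at ωB97M-V/def2-TZVP//B3LYP-D3(BJ)/def2-SVP. In the calculation, going from the trifluoromethyl member to the methoxy member raises the barrier in electronic energy above the separated molecules at ωB97M-V/def2-TZVP//B3LYP-D3(BJ)/def2-SVP in the gas phase by 6.4 kcal/mol, from 8.7 kcal/mol to 15.1 kcal/mol. The calculation also finds that the barrier in electronic energy above the separated molecules at B3LYP-D3(BJ)/def2-SVP in the gas phase for the trifluoromethyl member, 3.3 kcal/mol, is lower than that for the methoxy member, 9.1 kcal/mol.

Now the structures of the two saddle points. Bond orders are Wiberg bond orders in the IAO basis and charges are IAO charges, at B3LYP-D3(BJ)/def2-SVP. By the computed geometries, the transition state is early in both members. The group stands on C2. The bond to inspect next is C2-H7, the one formed at that atom. C2-H7 at the transition state of the trifluoromethyl member, 1.61 Å, is longer than that bond at the transition state of the methoxy member, 1.55 Å. Across the triple bond stands the other new bond, C4-S5. C4-S5 at the transition state of the methoxy member, 2.41 Å, is longer than that bond at the transition state of the trifluoromethyl member, 2.35 Å. For the breaking bond, the optimised structures show O7-H7 at 1.10 Å at the transition state of the methoxy member and O7-H7 at 1.07 Å at the transition state of the trifluoromethyl member. How evenly do the bonds change within each member? C2-H7 and O7-H7 are about equally far along at the transition state of the methoxy member. At the transition state of the trifluoromethyl member, C2-H7 is less advanced than C4-S5, and C4-S5 is further along than O7-H7 at the transition state of the trifluoromethyl member. O7-H7 and C2-H7 are about equally far along at the transition state of the trifluoromethyl member.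

Where does the step end? The products are `CO/C=C/[S@](C)=O` and `C[S@](=O)/C=C/C(F)(F)F`, and the reaction energy in electronic energy between the separate, relaxed molecules of the two sides at ωB97M-V/def2-TZVP//B3LYP-D3(BJ)/def2-SVP in the gas phase for the methoxy member, -41.6 kcal/mol, is lower than that for the trifluoromethyl member, -37.9 kcal/mol.

Charges come next. The two members are about the same in the charge on O7 and the charge on H7, all at the transition state. At C2, the charge on C2 at the transition state of the methoxy member, 0.01 e, is more positive than that at the transition state of the trifluoromethyl member, -0.24 e. At C4, the neighbour of the group, the charge on C4 at the transition state of the methoxy member, -0.31 e, is more negative than that at the transition state of the trifluoromethyl member, -0.16 e. Which of these charges goes with the barrier in this pair?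

In this pair the lower barrier in electronic energy above the separated molecules at ωB97M-V/def2-TZVP//B3LYP-D3(BJ)/def2-SVP in the gas phase goes with the less negative charge on C4 at the transition state.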